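The ethoxy member: `CCO[C:5]1=[CH:7][C@@H:9]2O[C@H:6]1[CH:4]=[CH:2]2>>CCO[c:5]1[cH:7][cH:9]o[cH:6]1.[CH:2]#[CH:4]`

The 3,5-difluorophenyl member: `Fc1cc(F)cc([C:5]2=[CH:7][C@@H:9]3O[C@H:6]2[CH:4]=[CH:2]3)c1>>Fc1cc(F)cc(-[c:5]2[cH:7][cH:9]o[cH:6]2)c1.[CH:2]#[CH:4]`

Taken from left to right as drawn, the one reaction is a retro-Diels-Alder loss of an alkyne from a 7-oxanorbornadiene to a furan and so is the other.

One group changes between the two: C5 bears an ethoxy group in the ethoxy member and a 3,5-difluorophenyl ring in the 3,5-difluorophenyl member. Left-hand side, both members: one bicyclic molecule, its six-membered carbon ring C5, C7, C9, C2, C4, C6 bridged across C6 and C9 by the ring oxygen, with double bonds at C7-C5 and C4-C2. Right-hand side, both members: two molecules, a furan with the ring oxygen, C6, C5, C7 and C9 as its five ring atoms, and the alkyne made of C2 and C4.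

Two bonds break: C9-C2 and C6-C4. No pair of atoms is newly bonded on the right. C9-C7 rises to a double bond, C5-C6 rises to a double bond, C7-C5 drops to a single bond, and C4-C2, double on the left, is a triple bond on the right.

Now the group's place. On the left it sits on C5, an atom of the C7-C5 double bond, next to C6, where C6-C4 breaks, and two bonds from C9, where C9-C2 breaks. On the right C5 is a furan carbon between C6 and C7, two bonds from the ring oxygen, and the alkyne carries hydrogen alone on C2 and C4. The atom joined to C5 is the ethoxy oxygen in the ethoxy member; in the 3,5-difluorophenyl member it is a ring carbon, with the two fluorines on the ring positions meta to it.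

The same structures, those optimised in the gas phase, are used in both media; lower means further towards the negative; at 1.0 kcal/mol or less apart, two reaction energies are too close to call; one definition serves both members: right-hand side less left-hand side, taken between the separate, relaxed molecules of the two sides; what is compared throughout is the electronic reaction energy at B3LYP-D3(BJ)/def2-SVP.

For the reaction energy in the gas phase the calculation returns 18.2 kcal/mol for the ethoxy member and 15.1 kcal/mol for the 3,5-difluorophenyl member; the 3,5-difluorophenyl member's reaction energy is the lower of the two, by 3.1 kcal/mol.

The ethoxy member's reaction energy in a conductor-like polarizable continuum model of toluene amounts to 17.4 kcal/mol, the 3,5-difluorophenyl member's to 14.5 kcal/mol; the difference comes to 2.9 kcal/mol, and the lower value belongs to the 3,5-difluorophenyl member.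

The difference, the 3,5-difluorophenyl member's reaction energy less the ethoxy member's, is itself a reaction energy: that of a formal exchange, the 3,5-difluorophenyl member's reaction run forwards and the ethoxy member's run backwards.

Between the gas phase and the conductor-like model of toluene the shifts in reaction energy are -0.8 kcal/mol for the ethoxy member, -0.6 kcal/mol for the 3,5-difluorophenyl member; the difference reads -3.1 kcal/mol in the gas phase and -2.9 kcal/mol in the conductor-like model of toluene and so changes by 0.2 kcal/mol.

From 157 reactions of this class 202 pairs were formed and counted: by size, reaction energies shift by 0.6 kcal/mol in the median and differences change by 0.2 kcal/mol; eight in ten differences change by no more than 0.4 kcal/mol; for the 108 pairs that can be ranked in the gas phase, the ranking in the conductor-like model of toluene is the same in 101, reversed in none and too close to call in 7; this pair is part of that count.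

For a pair of the class that was not counted, take the difference as it stands in the gas phase and use that value in the conductor-like model of toluene: eight pairs out of ten stay within 0.4 kcal/mol; in 101 of the 108 ranked pairs the lower member stays the same; the 0.2 kcal/mol of a difference compares with 0.6 kcal/mol for a reaction energy on its own: at least double; the 0.4 kcal/mol reflects how the differences scatter, not how accurate the continuum model is.

For this pair the rule is off by 0.2 kcal/mol, a miss within the 0.4 kcal/mol that covers eight pairs in ten; in the gas phase as in the conductor-like model of toluene, the lower reaction energy belongs to the 3,5-difluorophenyl member.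

How often such an estimate holds was counted on some computed cases of the class; for further cases it may hold less often.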